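Which end of the alkyne `C#CC(F)(F)F` bonds to the carbon of the sulfine `CCOC(=O)/C=[S+]/[O-]`?

Start with the atoms that can react. In `CCOC(=O)/[CH:2]=[S+:9]/[O-:3]` the carbon C2 carries the ester group and one hydrogen, and it is double-bonded to S9. S9 carries O3, with the positive formal charge on S9 and the negative one on O3. The two ends of this chain, C2 and O3, are the atoms that take up new bonds. In `FC(F)(F)[C:1]#[CH:7]` the triple bond joins C1, which holds the trifluoromethyl group, to C7, which holds a hydrogen. Each alkyne carbon can go to either end of the chain, and a five-membered ring containing S9 closes in both cases. Both paths start from the same two molecules and make two bonds; they differ in which alkyne carbon meets which end.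

Along the substituted carbon at carbon path, drawn as `CCOC(=O)/[CH:2]=[S+:9]/[O-:3].FC(F)(F)[C:1]#[CH:7]>>CCOC(=O)[C@H:2]1[S:9][O:3][CH:7]=[C:1]1C(F)(F)F`, C2-C1 forms and O3-C7 forms. The substituted carbon at carbon path: this sulfine has two forms, and this step starts from the one with the larger group on carbon across from the oxygen; its barrier and reaction energy count from that form alone. In the ring of `CCOC(=O)[C@H:2]1[S:9][O:3][CH:7]=[C:1]1C(F)(F)F`, C1 holds the trifluoromethyl group and is bonded to C2.

Along the substituted carbon at oxygen path, drawn as `CCOC(=O)/[CH:2]=[S+:9]/[O-:3].FC(F)(F)[C:1]#[CH:7]>>CCOC(=O)[C@@H:2]1[S:9][O:3][C:1](C(F)(F)F)=[CH:7]1`, C2-C7 forms and O3-C1 forms. The substituted carbon at oxygen path: this sulfine has two forms, and this step starts from the one with the larger group on carbon across from the oxygen; its barrier and reaction energy count from that form alone. In the ring of `CCOC(=O)[C@H:2]1[CH:7]=[C:1](C(F)(F)F)[O:3][S:9]1`, C1 holds the trifluoromethyl group and is bonded to O3, while C7 keeps its hydrogen and is bonded to C2. On both paths, C2-S9 drops to a single bond and C1-C7 drops from a triple to a double bond.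

Each transition state holds the reacting atoms in a ring of five atoms and is s-trans at the carbonyl group on C2. How far have the new bonds come there? Here bond orders are Wiberg bond orders in the IAO basis, at B3LYP-D3(BJ)/def2-SVP. In the calculation, C2-C1 has made 30% of its change in bond order at the transition state of the substituted carbon at carbon path, and O3-C7 has made 29% of its change in bond order. Turning to the other path, C2-C7 has made 34% of its change in bond order at the transition state of the substituted carbon at oxygen path, and O3-C1 has made 27% of its change in bond order.

How high is the barrier on each path? Unless something else is named, barriers are counted from the separated molecules and given in electronic energy, in the gas phase, at ωB97M-V/def2-TZVP//B3LYP-D3(BJ)/def2-SVP. The calculation finds that going from the substituted carbon at carbon path to the substituted carbon at oxygen path raises the barrier in electronic energy above the separated molecules at ωB97M-V/def2-TZVP//B3LYP-D3(BJ)/def2-SVP in the gas phase by 1.7 kcal/mol, from 18.3 kcal/mol to 20.0 kcal/mol. For this fork, the substituted carbon at carbon path is favoured over the substituted carbon at oxygen path, of the paths computed.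

Where do the two transition states differ? Start with their position along the path. The transition state is early in both paths, and the mean share of their change in bond order that the two forming bonds have made at the transition state of the substituted carbon at carbon path, 30%, and that at the transition state of the substituted carbon at oxygen path, 30%, are about the same.

Next comes the balance between the two new bonds within each transition state. At the transition state of the substituted carbon at carbon path, C2-C1 and O3-C7 are about equally far along. Beside that, the synchronicity at the transition state of the substituted carbon at oxygen path, 0.90, is smaller than that at the transition state of the substituted carbon at carbon path, 0.99.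

What of the two products, each a five-membered ring holding S9 and O3? In the calculation on these two rings, the reaction energy in electronic energy between the separate, relaxed molecules of the two sides at ωB97M-V/def2-TZVP//B3LYP-D3(BJ)/def2-SVP in the gas phase on the substituted carbon at carbon path, -59.8 kcal/mol, is lower than that on the substituted carbon at oxygen path, -56.3 kcal/mol.

How do the barriers stand at the level of the geometries? In the same calculations, the barrier in electronic energy above the separated molecules at B3LYP-D3(BJ)/def2-SVP in the gas phase on the substituted carbon at oxygen path, 10.2 kcal/mol, is higher than that on the substituted carbon at carbon path, 7.4 kcal/mol.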